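`CC(C)[C@@H]1[C@@H](C)[C@H:7]2[C:6](=O)[O:4][C@@H:5]1[CH:8]=[CH:9]2`

Take C7-C6 and C5-O4 and find them in the reaction as drawn: `CC(C)[C@@H]1[C@@H](C)[C@H:7]2[C:6](=O)[O:4][C@@H:5]1[CH:8]=[CH:9]2>>O=[C:6]=[O:4].CC(C)[C@@H]1[C@@H](C)[CH:7]=[CH:9][CH:8]=[CH:5]1`. The step drawn here, read from left to right, is a retro-Diels-Alder loss of carbon dioxide from the bicyclic adduct of a 2-pyrone and an alkene. What do you see in the reactant? You see a bicyclic frame with two bridgehead carbons, C7 and C5, each bearing one hydrogen and joined to each other by three bridges of two atoms each. One bridge is the lactone link: C6 is bonded to C7 and carries the carbonyl oxygen, and O4 ties C6 to C5. Another bridge is the alkene, with C8 on C5 and C9 on C7. The remaining bridge is a saturated pair of carbons: the one on C7 bears a methyl group, and the one on C5 bears an isopropyl group. What has to change? C7-C6 breaks, C5-O4 breaks, and O4-C6 rises to a double bond, which gives carbon dioxide. What is new in the other product? C7-C9 and C8-C5 each rise to a double bond and C9-C8 drops to a single bond, which gives a cyclohexadiene in which C7 and C5 are alkene carbons, each bearing one hydrogen. Both barriers are electronic energies in the gas phase, counted from the reactant at its lowest located minimum, on geometries from B3LYP-D3(BJ)/def2-SVP. This step's barrier reads 39.7 kcal/mol at M06-2X/def2-TZVP and 39.1 kcal/mol at ωB97M-V/def2-TZVP, a move by -0.6 kcal/mol. The class's own record, 244 steps computed alike: a median move of -0.5 kcal/mol, eight of ten from -0.7 kcal/mol to -0.2 kcal/mol: this step lies inside that span. What carries over to a next step computed alike is the barrier at M06-2X/def2-TZVP plus the class's median, with an allowance of 0.3 kcal/mol, as an estimate of the barrier at ωB97M-V/def2-TZVP: the sum lay that near in eight of ten or more of the steps counted. With nothing added this step's barriers at M06-2X/def2-TZVP and at ωB97M-V/def2-TZVP lie 0.6 kcal/mol apart; once the median is added the distance is 0.1 kcal/mol (the sum: 39.2 kcal/mol): within the allowance. The 244 steps counted include this step.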